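What does it cost to make the one new bond in this step? Let us put the reaction on the board: `c1c(c[c:5]c(N(C[CH:3]=[CH2:1])C(OCC)=O)c1-n1cnc(-c2ccc(cc2)OC)n1)C>>c1c(-c2nn(-c3cc(C)c[c:5]4c3N(C[C@@H:3]4[CH2:1])C(=O)OCC)cn2)ccc(c1)OC`. As drawn, the step is a five-membered ring closure by an aryl radical onto an allyl group.

We start by reading the drawing. In the reactant, C5 is a ring carbon with an open valence. Its neighbour in the ring carries the nitrogen, and that nitrogen holds two groups: the ethoxycarbonyl group and the allyl chain, whose double bond joins C3 to the terminal C1. The other neighbour of that nitrogen-bearing carbon carries the triazole ring with its methoxyphenyl group. In the product, C3 is bonded to C5, and C1 is a methylene group bearing the open valence. As drawn, C3-C5 forms and C1-C3 falls to a single bond.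

That leaves us two questions. How close are C3 and C5 at the saddle? And how does C1-C3 there compare with the same bond on either side? The computation shows C3-C5 at 2.28 Å at the saddle, and we set beside it C3-C5 measuring 1.52 Å in the path's last minimum. The other bond shows a C1-C3 separation of 1.32 Å at the reactant end, C1-C3 measuring 1.35 Å at the saddle point and C1-C3 measuring 1.48 Å at the path's end.

Now we can turn to the cost. For the energies, values are gas-phase free energy (low modes treated after Grimme, 298 K, 1 atm), counted from the minimum at the start of the path. Behind both energies and geometries stands a neural network potential named OrbMol v2. For this closure we find a 4.2 kcal/mol barrier. And where does the step finish? We arrive at a reaction energy of -32.3 kcal/mol between the minima at either end. One starting conformer stands behind the barrier. The potential approximates ωB97M-V/def2-TZVPD.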